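On the board we put `[CH2:12]1[O:11][NH:1][CH2:14][CH2:9]1>>[CH3:9][CH:12]=[O:11].[NH:1]=[CH2:14]` as the first reaction and `C=[C:4]([NH:13]N)[CH:7](C)[CH:6]=O>>C=[C:4]=[CH:7]C.N[NH:13][CH:6]=O` as the second reaction. Which barrier stands higher, that of the saturated five-membered ring with its nitrogen-oxygen bond coming apart, or that of the formyl group passing from carbon to nitrogen in the open-chain aldehyde, and does that order stay the same from electronic energy to free energy?

Let us begin with the ring of the first reaction. We walk round it and meet five atoms: C12, O11, N1, C14, C9, and back to C12. Three of the five are methylene carbons. N1 carries one hydrogen, and O11 carries none. H12 is one of the two hydrogens on C12, the carbon bonded to O11. C9 stands between C12 and C14, and C14 is bonded to N1. The hydrogens of this molecule sit on its three methylene carbons and on N1.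

What has to change in this drawing? N1-O11 breaks. C14-C9 breaks. The chain O11, C12, C9 stays in one piece, and N1 stays joined to C14. C12-H12 breaks, H12 passes to C9, and C9-H12 forms. C12-O11 rises to a double bond. C14-N1 rises to a double bond. At the end C12 is an aldehyde carbon bearing O11, C9 is a methyl carbon, and C14 is the carbon of an imine with N1 as its nitrogen. So the drawing has one bond forming, three breaking and two rising to double bonds. The calculation has the reacting atoms form a ring of six atoms at the saddle point, and the hydrogen H12 is one of them.

Now the second reaction, where the molecule is an open chain. C4 carries a methylene end through a double bond, and it also carries N13, which holds one hydrogen and leads on to a terminal amino nitrogen. C7 is bonded to C4, and it bears a methyl group, one hydrogen and the formyl group whose carbon is C6. The hydrazine group and the aldehyde group thus stand on neighbouring carbons. The hydrogens here sit on the methylene end, on N13, on the amino nitrogen, on C7, on the methyl group and on C6.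

Three lines on the board cover the bonds that are lost and gained. N13-C4 breaks. C7-C6 breaks. N13-C6 forms, which puts the formyl group on N13. Then C7-C4 rises to a double bond. At the end C4 stands in two double bonds, one to the methylene end and one to C7, which makes an allene with a methyl group on C7, and N13 is a nitrogen of a formyl hydrazine. Every hydrogen of this drawing stays on its atom. In the calculation C4, C7, C6 and N13 form a ring of four atoms at the saddle point.

We can now look across the board. Each drawing loses two bonds between heavy atoms. The first reaction's one new bond goes to a hydrogen, and the second reaction's one new bond joins carbon to nitrogen. The carbonyl group of the second reaction is there at the start and at the end, while the carbonyl group of the first reaction appears in the course of the change.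

Side by side on the board, in the first reaction a hydrogen is among the atoms whose bonds form or break, in the second reaction none is; both start from one molecule and end as more than one; the two are paired because their electronic barriers lie within 5.0 kcal/mol, their heavy atoms within three, they share no molecule and are not of one class.

We circle H12 on the ring drawing and trace its way from C12 to C9. On the chain drawing we trace C6 from C7 to N13.

The level is ωB97M-V/def2-TZVP on geometries from B3LYP-D3(BJ)/def2-SVP in the gas phase throughout; each barrier is counted from the minimum at the reactant end of the path. Temperature 298.15 K; zero-point and thermal terms from a frequency calculation at B3LYP-D3(BJ)/def2-SVP.

The barrier of the first reaction, kind by kind, in kcal/mol: 71.3 (electronic energy), 65.4 (with zero-point energy), 66.0 (enthalpy), 65.0 (free energy, harmonic, 1 atm), 64.9 (free energy, low modes after Grimme, 1 M). For the second reaction, in kcal/mol: 67.8 in electronic energy, 65.1 with zero-point energy, 65.1 as an enthalpy, 65.2 as a free energy (harmonic, 1 atm), 65.2 as a free energy (low modes after Grimme, 1 M).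

From 1 atm to 1 M neither free-energy barrier moves: in each reaction one species becomes one saddle point. The low modes' treatment after Grimme moves the first reaction's barrier by about -0.1 and the second's by about -0.1 kcal/mol in the last step, apart from the standard state.

The first reaction's barrier is the higher by 3.5 kcal/mol in electronic energy; in free energy (low modes after Grimme, 1 M) no more than 1.0 kcal/mol lies between the two. Zero-point energy changes the first reaction's barrier less the second's by -3.2, the step to enthalpy by +0.6, the step to free energy by -1.1 and the last step by -0.1 kcal/mol: -3.8 kcal/mol in all, from +3.5 kcal/mol in electronic energy to -0.3 kcal/mol in free energy (low modes after Grimme, 1 M); a plus raises the first reaction's barrier against the second's. Of the four steps zero-point energy moves the gap most; that step leads in 81 of every 100 pairs of this kind (a hydrogen at the changing bonds in one reaction alone; both from one molecule to more than one) chosen as this one is, computed alike, in which one step leads at all; what zero-point energy gives, the step to enthalpy takes back in part. Adding zero-point energy moves the first reaction's barrier by -5.9 and the second reaction's by -2.7 kcal/mol: the first reaction's step is the lower.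

C12-H12 sits on the ring carbon bonded to O11, one bond along the ring from C9.

As drawn, the first reaction starts with seven bonds to hydrogen, the second with ten. Above 2,500 cm-1 the first reaction has seven modes in the reactant and six at the saddle point, the second ten and ten; in both the first count equals the number of bonds to hydrogen atoms; the first reaction has one such mode fewer at its saddle point and one bond to hydrogen that breaks, C12-H12; the second reaction has none fewer and none that breaks. The first reaction's zero-point step has -4.2 from the modes above 2,500 cm-1 and -1.7 kcal/mol from all other modes together, the second's -0.1 and -2.6 kcal/mol: the part of the modes above 2,500 cm-1 is the lower in the first reaction. In this pair, as in 82 of 100 of its kind, the lower zero-point step is that of the reaction with a hydrogen among the atoms whose bonds form or break; here every pair of the kind is counted, whichever step leads, and only the two zero-point steps are compared. The modes above 2,500 cm-1 are the stretches of the bonds to hydrogen; in the first reaction the hydrogen whose bond breaks has no such stretch at the saddle point, and that stretch's zero-point energy comes off the barrier; the modes above 2,500 cm-1 put 4.1 kcal/mol between the two zero-point steps, and all other modes together close 0.9 kcal/mol of that gap again.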